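Look at this step with me: `c12n(cc(C(=O)OCC)[c:5]2[O-:9])CCN(C1=O)Cc1cc(F)ccc1.[CH3:8][Br:4]>>N1(C(=O)c2n(cc([c:5]2[O:9][CH3:8])C(OCC)=O)CC1)Cc1cc(F)ccc1.[Br-:4]`. The forecaster thought that O9 would be a weak nucleophile for an oxyanion. What can you read off the drawing? The substrate has a five-membered ring that bears the ester group. O9 sits on C5 of that ring and carries the negative charge. C8 carries three hydrogens and Br4. O9-C8 forms, and C8-Br4 breaks. What happens here is a halide displacement at carbon by an aryloxide.

Now follow the forecaster's reasoning. It reasoned that the charge on O9 would spread into the ring and onto the ester group and the lactam carbonyl. The forecaster argued that such an anion would be much less basic than a simple phenoxide. The forecaster reasoned that the charge would have to gather back onto O9 and then move to bromine. It also argued that the attraction between the anion and the methyl hydrogens would be partly given up at the saddle point. So how high should the barrier be? It expected the two carbonyl groups to put the barrier above that of a simple phenoxide. And the bond lengths? The forecaster reasoned that a weak nucleophile would mean a transition state fairly central to slightly late. It expected O9-C8 to be stretched past a normal ether bond. It also expected C8-Br4 to be stretched past its length in the reactant.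

Now you can turn to the calculation. OrbMol v2 (a neural network potential) provided both geometries and energies. Barriers count from the complex of the two partners, in gas-phase electronic energy, unless noted.

What is the barrier, then? The computation returns a 12.5 kcal/mol barrier. The blind forecast of 18.0 kcal/mol for the barrier lies 5.5 kcal/mol over the calculated value. The path was followed from a single starting conformer.

What does the transition state look like? The three atoms of the displacement come with an angle O9-C8-Br4 of 178° at the transition state. How far have the bonds changed there? GFN2-xTB supplied the Wiberg bond orders and the charges. You can read an O9-C8 bond order of 0.32 in the transition structure and a C8-Br4 bond order of 0.56. Beside these two stands a C5-O9 bond order of 1.39.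

Now for the lengths, one bond at a time. C8-Br4 is the bond that breaks. For it you have C8-Br4 measuring 1.97 Å at the reactant end of the path and a C8-Br4 distance of 2.39 Å at the transition state. The guess of 2.37 Å for C8-Br4 is 0.02 Å shorter than the calculated value.

O9-C8 is the bond that forms. Here the structures give O9-C8 at 1.45 Å at the path's product end and an O9-C8 distance of 2.01 Å in the transition state. The guess of 1.97 Å for O9-C8 is 0.04 Å shorter than the calculated value. The potential aims to copy ωB97M-V/def2-TZVPD.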